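Student: If I see only the two structures, what can I say about the saddle point of this rearrangement, and how high does the barrier come out?

Tutor: Let me take you through what a forecaster made of it with nothing but the drawings in hand. The forecaster pictured a formyl group shifting from one ring carbon to its neighbour while the three-membered ring opens. Here is the reaction with its labels: `C[CH:6]1[C:9](O)([CH:7]=O)[C:3]1(C)C>>C[CH:6]([CH:7]=O)[C:9](O)=[C:3](C)C`. In the reactant `C[CH:6]1[C:3](C)(C)[C:9]1(O)[CH:7]=O`, C9 carries the hydroxyl group and the formyl carbon C7, C3 carries two methyl groups, and C6 carries one methyl group. Set against the product `C[C:3](C)=[C:9](O)[CH:6](C)[CH:7]=O`, the bond C6-C7 forms, C9-C7 breaks, C3-C6 breaks, and C9-C3 rises to a double bond.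

Now the reasoning toward the guesses. The forecaster reasoned that opening the small ring and gaining a double bond with four substituents should place the product below the reactant. It reasoned that a neutral molecule with no catalyst, base or solvent to help would have to pay for breaking two carbon-carbon bonds while making only one, and it expected the barrier to reflect that cost. The forecaster pictured C7 bridging C9 and C6 at the transition state. Both breaking bonds were expected to be stretched but not severed, and the forecaster thought that the ring bond would be somewhat further along than the bond to the formyl carbon. Weighing a favourable reaction energy against a demanding electronic reorganisation, the forecaster concluded that the transition state should be central.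

Then the calculation, geometry to begin with. The reacting atoms C3, C6, C7 and C9 form a ring of four atoms at the saddle point, and the calculation gives 1.58 Å for C6-C7 and 1.58 Å for C9-C7 and 2.15 Å for C3-C6 at the transition state. A word on the quantities that come next: the charges are IAO charges and the bond orders are of Wiberg's kind, in the IAO basis, at B3LYP-D3(BJ)/def2-SVP on the data set's geometries. For the migrating carbon the calculation gives a C6-C7 bond order of 0.81 at the transition state and a C9-C7 bond order of 0.79. For the ring bond it gives a C3-C6 bond order of 0.40, and beside it stands a C9-C3 bond order of 1.30. On how far each has come: C6-C7 stands at 83% of its change in bond order, C9-C7 stands at 24% of its change in bond order, and C3-C6 stands at 59% of its change in bond order. Over all of them, the three forming and breaking bonds have made 55% of their change in bond order on average.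

Now your second question, the energies. As a convention for what comes next, energies are given in electronic energy at B3LYP-D3/TZVP in the gas phase, unless something else is named, and a barrier is counted from the reactant as the data set optimised it on its own. The RGD1 data set gives the energies, at B3LYP-D3/TZVP; ours, on the set's geometries, are the bond orders and charges, at B3LYP-D3(BJ)/def2-SVP; the set assigned the saddle point to this reaction with a trained classifier, and it reports no path followed from it at a DFT level. For the forward step the calculation gives a barrier of 65.7 kcal/mol in electronic energy at B3LYP-D3/TZVP in the gas phase (above the reactant as the data set optimised it on its own). Between the two sides it gives a reaction energy of -6.4 kcal/mol in electronic energy at B3LYP-D3/TZVP in the gas phase (between the molecules of the two sides, each as the data set optimised it on its own). For the way back it gives a reverse barrier of 72.1 kcal/mol in electronic energy at B3LYP-D3/TZVP in the gas phase (above the product as the data set optimised it on its own).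

That leaves the verdicts, item by item. On the ring bond: the blind forecast of 2.10 Å for C3-C6 at the transition state is 0.05 Å shorter than the calculated value and counts as a hit. On the bond from C9 to the formyl carbon: the forecast of 2.00 Å for C9-C7 is 0.42 Å longer than the calculated value. On the position of the saddle point: the blind forecast that the transition state would be central holds: the saddle point is central. On the barrier: the blind forecast of 38.0 kcal/mol for the barrier in electronic energy at B3LYP-D3/TZVP in the gas phase (above the reactant as the data set optimised it on its own) lies 27.7 kcal/mol under the calculated value.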